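The groups at the reacting atoms can be read from the drawing `CC[C:5](=[S:1])[O:3][c:2]1ccccc1>>CC[C:5]([S:1][c:2]1ccccc1)=[O:3]`: C5 carries an ethyl group, O3 links C5 to the ring carbon C2, and S1 is bound to C5 alone. The step drawn here, read from left to right, is a 1,3 shift of an aryl group from oxygen to sulfur in O-aryl thiono compounds. The molecule on the left is a phenyl thiono ester of a three-carbon acid, with a carbon-sulfur double bond at C5 and a single bond from C5 to O3. The molecule on the right is its isomer, a phenyl thioester of propanoic acid: O3 is now the carbonyl oxygen on C5, and S1 is the bridge between C5 and the ring. On the product side, C2-S1 is the new bond. C2-O3, present on the reactant side, is lost. O3-C5 rises to a double bond, and C5-S1 drops to a single bond. The ring is a phenyl group of six carbons, with the heteroatom as its one substituent. Each of the two ring neighbours of C2 bears a hydrogen, and C2 itself bears the heteroatom. Next to C5 stands the methylene carbon of the ethyl group, and a methyl group ends the chain. The energies are electronic, in the gas phase; both levels are run on one set of geometries, from B3LYP-D3(BJ)/def2-SVP; reaction energies are differences between the reactant and the product, each at its lowest located minimum. This step's reaction energy is -10.7 kcal/mol at B3LYP-D3(BJ)/def2-SVP and -13.1 kcal/mol at B3LYP-D3(BJ)/def2-TZVP: a shift of -2.4 kcal/mol. Over 253 counted steps of this class, the shift has its median at -2.4 kcal/mol; -2.9 kcal/mol to -2.2 kcal/mol holds eight of ten; this step, one of those counted, lies inside that span. For a further step in this class, take 2.4 kcal/mol off the value at B3LYP-D3(BJ)/def2-SVP, and the result estimates that step's reaction energy at B3LYP-D3(BJ)/def2-TZVP, with a margin of 0.5 kcal/mol, as far as that span reaches from the median; it is the shift's spread that the margin measures: how near either level comes to the true value is another matter. Worked on this step, -10.7 kcal/mol less 2.4 kcal/mol makes -13.1 kcal/mol: the value at B3LYP-D3(BJ)/def2-TZVP, to the tenth; taken over unchanged, the value at B3LYP-D3(BJ)/def2-SVP would lie 2.4 kcal/mol from the one at B3LYP-D3(BJ)/def2-TZVP.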